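Take the labelled drawing `COC(=O)[c:5]1[n:8][n:4][cH:9][n:11][n:1]1.C[C:10]#[CH:6]>>COC(=O)[C@@:5]12[N:8]=[N:4][C@@H:9]([N:11]=[N:1]1)[C:10](C)=[CH:6]2`: the bonds to be made are C5-C6 and C9-C10. As drawn, from left to right, this step is a Diels-Alder reaction of an azine with an alkyne. The azine is a six-membered ring of four nitrogens and two carbons, and its ring atoms run C5, N8, N4, C9, N11, N1. C5 carries the methyl ester group and C9 carries a hydrogen. The alkyne is a terminal one: C6 carries a hydrogen, C10 carries a methyl group, and C6-C10 is the triple bond. In the azine ring, C5-N1, C5-N8, N11-C9 and N4-C9 each drop to a single bond, while N1-N11 and N8-N4 each rise to a double bond. C6-C10 becomes a double bond. C5 and C9 are now the two bridgeheads of the product, joined by three bridges of two atoms each: N8-N4, N1-N11 and C6-C10. C5 bears the ester group, two nitrogens and C6; C9 bears its hydrogen, two nitrogens and C10. The geometries come from B3LYP-D3(BJ)/def2-SVP; the barriers, electronic energies in the gas phase, count from the separated molecules. This step's barrier is 18.6 kcal/mol at B3LYP/def2-SVP and 10.6 kcal/mol at B3LYP-D3(BJ)/def2-SVP: it moves by -8.0 kcal/mol. The moves of 182 steps computed alike in its class have the median -9.1 kcal/mol; eight of ten of those steps lie between -10.9 kcal/mol and -7.2 kcal/mol: this step lies inside that span. With the median of the class added, the barrier at B3LYP/def2-SVP met the one at B3LYP-D3(BJ)/def2-SVP within 1.9 kcal/mol in eight of ten or more of the counted steps; the same sum and allowance serve for a next step computed alike. With no median added, this step's two barriers, 18.6 kcal/mol and 10.6 kcal/mol, are 8.0 kcal/mol apart; the sum comes to 9.5 kcal/mol with the median, 1.1 kcal/mol away: within the allowance. This step belongs to the 182 steps counted.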